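In the step drawn as `C=[CH:2]/[N:6]=[C:9](/N)[N:8](C)C>>C=[CH:2][N:8](C)C.N[C:9]#[N:6]`, a vinyl group sits on the imine nitrogen N6, and an amino group and a dimethylamino group share the neighbouring carbon C9. Sorted by what happens to the bonds, this step stands with steps that start from one molecule, from a public data set, recomputed alike, in which likewise a carbon-nitrogen bond forms, two carbon-nitrogen bonds break and a carbon-nitrogen double bond becomes a triple bond. Membership goes by the changing bonds and by which of them share an atom, not by what else the molecule bears; the largest member has 9 non-hydrogen atoms. The reactant is a guanidine: C9 bears three nitrogens, N6 by a double bond, N8 and the amino nitrogen by single bonds. N8 carries two methyl groups and no hydrogen. N6 carries the vinyl group through C2, the inner carbon of that group, which bears one hydrogen and is doubly bonded to a methylene end. At the saddle point of this step, the reacting atoms C2, N6, C9 and N8 form a ring of four atoms. N8 passes from C9 to C2: N8-C2 forms, N8-C9 and C2-N6 break, and C9-N6 rises to a triple bond. The products are the enamine `C=[CH:2][N:8](C)C` and cyanamide `[N:6]#[C:9]N`; C2 now bears a nitrogen with two methyl groups, and C9, with its amino group, ends as a nitrile carbon. Counted from the minimum at the reactant end of the path: electronic energies, gas phase, geometries from B3LYP-D3(BJ)/def2-SVP throughout. 78.4 kcal/mol at B3LYP-D3(BJ)/def2-SVP, 73.0 kcal/mol at ωB97M-V/def2-TZVP: this step's barrier moves by -5.4 kcal/mol between the two. In its class, 36 steps computed alike, the same change comes to -2.5 kcal/mol in the median and to between -4.3 kcal/mol and +1.8 kcal/mol in eight of ten: this step lies under the lower end of that span. The class moves by -2.5 kcal/mol in the median, by less than its allowance; on a single step the median may help or not; what carries over to a next step computed alike is the barrier at B3LYP-D3(BJ)/def2-SVP plus the class's median, with an allowance of 4.3 kcal/mol, as an estimate of the barrier at ωB97M-V/def2-TZVP: in the class itself that held for eight of ten or more of the steps. If nothing is added, this step's barrier at B3LYP-D3(BJ)/def2-SVP is 5.4 kcal/mol off the one at ωB97M-V/def2-TZVP; the sum with the median, 75.9 kcal/mol, is 2.9 kcal/mol off, within the allowance; that allowance is the span's longer side from the median: a step can lie beyond the end nearer the median and within the allowance. The 36 steps counted include this step.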